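The forecaster could see the drawn structures and the bonds that change. It could see no number from the calculation.

What is drawn? The step is `c1c(ccnc1)N1CCC(CC1)NC(=O)Nc1[c:8](NC(=O)c2ccc(OC)cc2)[cH:7][cH:1]cc1.[CH3:6]>>c1(ccc(cc1)OC)C(N[C:8]1[C@@H:7]([CH3:6])[CH:1]=CC=C1NC(=O)NC1CCN(CC1)c1ccncc1)=O`. C6 is the carbon of the methyl radical. C7 belongs to the six-membered ring, carries a hydrogen and has C8 and C1 as its ring neighbours. C8 bears the amide nitrogen. In the product C7 is bonded to C6, and C8-C7 and C7-C1 are drawn as single bonds. As drawn, the step is an addition of a small carbon radical to a ring carbon of a six-membered aromatic ring.

How high should the barrier be? The forecaster reasoned that the step would give up the aromatic ring but would gain a carbon-carbon sigma bond. It expected polar effects to be small because the methyl radical would be neither strongly electrophilic nor strongly nucleophilic. It judged that the barrier should stay close to that of plain benzene. The forecaster pictured the unpaired electron spread across C8, C1 and the ring carbon para to C7. It thought the amide nitrogen could offer some stabilisation at C8. The neighbouring amide was thought to add only a small penalty. The forecaster also thought weak dispersion contact could favour the transition state slightly. It concluded that these effects should bring the barrier slightly below the benzene value.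

How long should the forming bond be at the saddle point? The forecaster reasoned that an exothermic addition should have an early transition state. It expected C7-C6 to remain long there, at a distance typical of methyl additions to aromatic rings.

What does the calculation say? Both energies and geometries are those of OrbMol v2, which is a neural network potential. For this step, gas-phase electronic energy is meant, measured from the separate molecules.

What is the barrier? This step has a 7.9 kcal/mol barrier. The blind forecast of 7.5 kcal/mol for the barrier proved 0.4 kcal/mol too low. A single starting conformer underlies the barrier.

What separates the two sides in energy? For the whole step the calculation gives a -16.7 kcal/mol reaction energy between the isolated, relaxed molecules of the two sides.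

What happens to the ring bonds at C7? The optimised structures give a C8-C7 separation of 1.39 Å at the start of the path and C7-C1 measuring 1.39 Å at the start of the path. The calculation then has C8-C7 of length 1.41 Å in the transition state and C7-C1 measuring 1.41 Å at the transition state. Then come C8-C7 measuring 1.50 Å at the path's end and C7-C1 measuring 1.50 Å in the path's last minimum.

What of the new bond? The product structure has C7-C6 at 1.55 Å at the path's product end. The saddle point has C7-C6 at 2.17 Å in the transition state. The guess of 2.29 Å for C7-C6 lay 0.12 Å too long. The potential mimics ωB97M-V/def2-TZVPD. A fit to DFT on related steps raised the energy of the separated reactants by four tenths of a kcal/mol.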